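Two bonds have to be made in `C/[N:3]=[N+:9](\C)[N-:7]C(=O)C(F)F.C[C:8]#[CH:4]>>C[N:3]1[N:9](C)[N:7](C(=O)C(F)F)[CH:4]=[C:8]1C`: N3-C8 and N7-C4. No bond has to break outright. N3-N9 drops to a single bond, and C8-C4 drops to a double bond. N9-N7 is drawn single on both sides.

What does each reactant bring to these bonds? `C/[N:3]=[N+:9](\C)[N-:7]C(=O)C(F)F` is an open chain of three nitrogens. N3 carries a methyl group and is drawn with a double bond to N9. N9 carries a second methyl group and the formal positive charge. N7 carries the formal negative charge and the difluoroacetyl group, whose carbonyl carbon is bonded directly to N7. `[CH:4]#[C:8]C` is propyne. C8 is the internal alkyne carbon and bears the methyl group, and C4 is the terminal carbon and bears the hydrogen.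

Which end meets which? N3 is joined to N9 and N9 to N7, so N3 and N7 are the two ends of the chain, and the alkyne supplies the two carbons that span them. N3, the methyl-bearing end, bonds to C8, the methyl-bearing alkyne carbon. N7, the acylated end, bonds to C4, the terminal carbon.

What stands on the product side? `C[C:8]1=[CH:4][N:7](C(=O)C(F)F)[N:9](C)[N:3]1C` is a ring of five atoms, with N3, N9 and N7 in a row and C4 and C8 closing the loop. Each nitrogen holds one substituent outside the ring: a methyl group on N3, a methyl group on N9 and the difluoroacetyl group on N7. C4 keeps its hydrogen and C8 keeps its methyl group. The ring has one double bond, C8-C4, and the product is drawn with no formal charges. The difluoroacetyl group comes through intact, with its carbonyl group and both fluorines as they were.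

What lies between the two sides? At the saddle point the reacting atoms form a ring of five atoms.

How high is that saddle point?

No structure was relaxed in a solvent: each number there rests on single points at the gas-phase geometries and is set against the gas phase; energies are electronic, at B3LYP-D3(BJ)/def2-SVP, the barrier counted from the complex of the two partners; 0.5 kcal/mol or less counts as about the same. The calculation finds a barrier of 13.7 kcal/mol in the gas phase for this step.

In the conductor-like model acetonitrile raises the barrier by 2.2 kcal/mol and toluene raises it by 1.1 kcal/mol. In SMD acetonitrile raises the barrier by 2.1 kcal/mol and toluene raises it by 0.4 kcal/mol: the second counts as about the same as in the gas phase. The two continuum models part most for toluene: SMD gives a barrier 0.7 kcal/mol lower than the conductor-like model.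

What happens to the charge on the atoms that react? The charges are IAO charges. The labelled atoms are N3, N9 and N7 of the nitrogen chain and C8 and C4 of the alkyne; at them N3-C8 and N7-C4 form, N3-N9 drops to a single bond and C8-C4 drops to a double bond. Signs aside, the labelled atoms bear 0.31 e less charge at the transition state than at the reactant end of the path. Take 100 steps computed alike whose labelled atoms bear over 0.10 e less charge, signs aside, at the transition state: acetonitrile in the conductor-like model lowers the barrier in 30 of them, leaves it about the same in 35 and raises it in 35; this step is among the 35 with the higher barrier; in SMD acetonitrile raises this step's barrier.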